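Let us put the two reactants on the board and read them as drawn. The nucleophile is a bare chloride, `[Cl-:6]`, carrying the formal negative charge. Its partner is `FC(F)(F)[CH2:4][Br:3]`. The reacting carbon is C4, a methylene carbon with two hydrogens. On one side it holds the bromine Br3, on the other a trifluoromethyl group, so three fluorines sit one carbon away from the centre where everything happens. The products are `FC(F)(F)[CH2:4][Cl:6]` and `[Br-:3]`, and the negative charge ends on bromine.

Two bonds change. Cl6-C4 forms. C4-Br3 breaks. Nothing else in the drawing is touched; the trifluoromethyl group appears unaltered on both sides of the arrow.

What do we want to know? How does the path run from one end to the other? Where on it does the transition state lie? How long are the two changing bonds there, and what is left of each? And how high is the climb?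

We need our conventions on the board. For the bonds, by bond order is meant the Wiberg bond order in the IAO basis, by charge the IAO charge. For the energies, the level is B3LYP-D3(BJ)/ma-def2-SVP (with p functions on hydrogen) in a conductor-like polarizable continuum model of acetonitrile and the energies are given in electronic energy, unless something else is named; a barrier is counted from the complex of the two partners; the geometries were optimised in that medium too.

We begin with the shape of the whole thing, and here the path runs in one stage. That leaves us a single saddle point to locate, and the computed path says that the transition state comes at 50% of the stretch of the path in which the bonds change.

We go to that place and look at C4, with a halogen on either side of it and its two hydrogens and the trifluoromethyl carbon still attached. What are the two carbon-halogen distances, and what bond orders go with them? In the calculation, 50% into the stretch of the path in which the bonds change, the electronic energy at B3LYP-D3(BJ)/ma-def2-SVP (with p functions on hydrogen) in a conductor-like polarizable continuum model of acetonitrile stands at 25.6 kcal/mol above the complex of the two partners; Cl6-C4 is 2.39 Å long (bond order 0.43), C4-Br3 is 2.53 Å long (0.48). As for its position, judged by how far the bond changes have come, the transition state is central.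

How do the two bonds pace themselves along the stretch? For the new bond, Cl6-C4 reaches half of its change at 56% of the stretch of the path in which the bonds change. For the old one, C4-Br3 reaches half of its change at 48% of that stretch.

Next we walk on toward the product end and look at the same two distances again, with the bromide on its way out. What remains between C4 and Br3 there, and where does the energy stand? At that end of the stretch, 96% into the stretch of the path in which the bonds change, the electronic energy at B3LYP-D3(BJ)/ma-def2-SVP (with p functions on hydrogen) in a conductor-like polarizable continuum model of acetonitrile stands at 12.3 kcal/mol above the complex of the two partners; Cl6-C4 is 1.91 Å long (bond order 0.91), C4-Br3 is 2.94 Å long (0.07).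

That brings us to the height of the climb itself. The path's own level yields a barrier in electronic energy above the complex of the two partners at B3LYP-D3(BJ)/ma-def2-SVP (with p functions on hydrogen) in a conductor-like polarizable continuum model of acetonitrile that comes to 25.6 kcal/mol. Re-evaluating the energies on the same geometries, we obtain a barrier in electronic energy above the complex of the two partners at ωB97M-V/def2-TZVP//B3LYP-D3(BJ)/ma-def2-SVP (with p functions on hydrogen) in a conductor-like polarizable continuum model of acetonitrile that comes to 28.9 kcal/mol.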